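`c1ccc([C@@H:7]2[C:5](c3ncco3)=[CH:8][CH2:1][N:9]=[N:3]2)cc1`

Straight off the drawing, for later me: C7 carries a phenyl group, C5 carries an oxazole ring, and C8 and C1 carry plain hydrogens. The whole step as drawn is `c1ccc([C@@H:7]2[C:5](c3ncco3)=[CH:8][CH2:1][N:9]=[N:3]2)cc1>>c1ccc(/[CH:7]=[C:5](/c2ncco2)[CH:8]=[CH2:1])cc1.[N:3]#[N:9]`. As drawn, from left to right, this step is a retro-Diels-Alder loss of dinitrogen from a 3,6-dihydropyridazine to a diene.

Now the reactant, atom by atom. The reactant `[CH:8]1=[C:5](c2ncco2)[C@@H:7](c2ccccc2)[N:3]=[N:9][CH2:1]1` is a six-membered ring with two adjacent nitrogens joined by a double bond. Going round the ring: N3 is bonded to C7, C7 to C5, C5 to C8 through the ring's carbon-carbon double bond, C8 to C1, C1 to N9, and N9 back to N3. C7 is a stereocentre as drawn, with four different partners: the phenyl group, one hydrogen, N3 and C5. C5 is an alkene carbon with no hydrogen. Its substituent is the oxazole ring, attached through the carbon between that ring's nitrogen and oxygen. The oxazole ring therefore stands next to C7, on the neighbouring carbon, while the phenyl group stands on C7 itself. C8 is the other alkene carbon and carries one hydrogen. C1 is a methylene, bonded to C8 and N9. The two ring carbons bonded to nitrogen differ, then: C7 is a benzylic carbon with one hydrogen, and C1 has two hydrogens.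

Now the bond changes. Every ring atom takes part in one. Two bonds break: C7-N3 and C1-N9. N9-N3 is a double bond in the ring and a triple bond in the departing dinitrogen, `N#N`. C7-C5 rises to a double bond. C8-C1 rises to a double bond. C5-C8 drops to a single bond.

The product `[CH2:1]=[CH:8]/[C:5](=[CH:7]\c1ccccc1)c1ncco1` is an open-chain diene. C1 is a terminal methylene, double-bonded to C8. C8 is joined by a single bond to C5. C5 carries the oxazole ring and is double-bonded to C7. C7 carries the phenyl group and one hydrogen, and its stereocentre is gone. So the end carbons of the diene are C7 and C1, the two carbons that carried the nitrogens, and its inner carbons are C5 and C8. One end bears the phenyl group, one inner carbon bears the oxazole ring, and the remaining two positions bear hydrogens.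

Energies are electronic, at B3LYP-D3(BJ)/def2-SVP in the gas phase, counted from the minimum at the reactant end of the path; how far a bond has come means the share made of its change in Wiberg bond order between the path's two ends. 9.7 kcal/mol is the barrier, -31.1 kcal/mol the reaction energy. At the saddle point C7-N3 measures 1.89 Å (bond order 0.53) and C1-N9 measures 1.80 Å (bond order 0.60). On the mean the two breaking bonds have come 40% of their way at the saddle point; the 274 steps of its class computed alike show a median of 38%, eight of ten between 35% and 41%: this step lies at the upper edge of that span, within a point of its end. Cut in two at their median reaction energy, -31.5 kcal/mol, these steps stand so: the more downhill half has its saddle points at a median of 38%, the other half at 39%: within a point of each other: in this class the two halves do not part; this step is of the less downhill half. Its class beside two others computed alike, in the order of their median reaction energies; each gives that median and the median of how far the bonds have come at the saddle points: this step's own class, 274 steps: -31.5 kcal/mol, 38%; 209 steps of the kind a four-electron ring opening of a 2H-oxete: -27.6 kcal/mol, 48%; 73 steps of the kind a 1,5-shift of an acyl group between the two oxygens of an enol ester of a 1,3-dicarbonyl compound: +0.3 kcal/mol, 50%. Eight of ten or more of the steps of this step's class keep within 3 points of its median; allow for as much on a next step of the class.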